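Which bonds have to be made and broken in `C[C:2]1=[CH:5][C@H:1]([SiH3:4])[CH:7]=[CH:9]1>>C[C:2]1=[CH:9][C@@H:7]([SiH3:4])[CH:1]=[CH:5]1`, and what barrier does the calculation give for this step?

As drawn, from left to right, this step is a [1,5]-sigmatropic shift of a silyl group around a cyclopentadiene ring.

The bond Si4-C7 has to be made and the bond Si4-C1 has to be broken. Both belong to the same silicon atom, Si4, which bears three hydrogens and passes from C1 to C7, the ring atom bonded directly to C1.

The reactant is a five-membered carbon ring with the atoms in the order C1, C5, C2, C9, C7. C1 is its one saturated ring carbon: it bears one hydrogen and the silyl group, and it is a stereocentre as drawn. C2 bears the methyl group and no hydrogen, while C5, C7 and C9 bear one hydrogen each. The two ring double bonds are C2-C5 and C7-C9, and the single bond C9-C2 joins them. C2 is bonded to neither C1 nor C7, and the methyl group stays on C2 throughout.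

Four ring bonds change their order as the silyl group passes. C1-C5 rises to a double bond and C9-C2 rises to a double bond. C7-C9 drops to a single bond and C2-C5 drops to a single bond.

The product keeps the five-membered ring. Its new double bonds are C1-C5 and C9-C2. C7 is now the saturated ring carbon and the stereocentre, bearing the silyl group and one hydrogen, and C1 bears one hydrogen alone.

Electronic energies in the gas phase, barriers from the reactant at its lowest located minimum; both levels on geometries from B3LYP-D3(BJ)/def2-SVP.

Between B3LYP-D3(BJ)/def2-SVP and B3LYP-D3(BJ)/def2-TZVP this step's barrier moves by -0.1 kcal/mol: from 14.9 kcal/mol to 14.8 kcal/mol.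

Among the 212 steps of its class computed alike the median move is -0.1 kcal/mol; between -0.5 kcal/mol and +0.3 kcal/mol lie eight of ten: this step lies inside that span.

Between B3LYP-D3(BJ)/def2-SVP and B3LYP-D3(BJ)/def2-TZVP the class's median move is small, -0.1 kcal/mol: on a next step of this class computed alike it is the allowance that counts: 0.4 kcal/mol around the barrier at B3LYP-D3(BJ)/def2-SVP with the median added, as in eight of ten or more of these steps.

Tried on this step: 14.8 kcal/mol expected, 14.8 kcal/mol found at B3LYP-D3(BJ)/def2-TZVP: off by 0.0 kcal/mol, inside the allowance.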